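Notes to self, reading the drawing: `C/[CH:12]=[CH:9]/[CH2:6][O:13][c:2]1[cH:8][cH:10][c:7](-c2ccoc2)[cH:1][cH:4]1>>C[C@@H:12]([CH:9]=[CH2:6])[C@@H:8]1[C:2](=[O:13])[CH:4]=[CH:1][C:7](c2ccoc2)=[CH:10]1`. On the left, O13 sits on ring carbon C2 and carries the chain C6, C9, C12. C6 is a methylene, C9 and C12 share the double bond, and C12 bears a methyl group. C8 is a ring carbon next to C2 and carries a hydrogen. A furan ring hangs on C7, across the ring from C2.

As drawn, from left to right, this step is a Claisen-type [3,3]-sigmatropic rearrangement of an allyl vinyl or allyl aryl ether, sulfide or amine.

As drawn, C8-C12 forms and O13-C6 breaks. C2-O13 rises to a double bond, C6-C9 rises to a double bond and C9-C12 drops to a single bond. C10-C7 and C1-C4 each rise to a double bond in the ring. On the right, C8 holds a hydrogen and the new side chain, and C2 is a carbonyl carbon.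

The forecaster expected one stage with both bonds moving in a single transition state and no intermediate. The forecaster reasoned that C8-C12 would trail because making it would cost the ring its aromatic character. It reasoned that O13-C6 would break ahead of that with help from carbonyl character developing at C2. The forecaster argued that the same cost would give a late transition state. The forecaster expected that cost to lift the barrier above those of aliphatic allyl vinyl ethers.

Convention for these notes: unless something else is named, barriers are counted from the minimum at the reactant end of the path and given in electronic energy, in the gas phase, at B3LYP-D3(BJ)/def2-SVP. One more convention: the bond orders are of Wiberg's kind, in the IAO basis.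

In the calculation, C8-C12 and O13-C6 are the bonds to watch: once 3% of the stretch of the path in which the bonds change lies behind, the electronic energy at B3LYP-D3(BJ)/def2-SVP in the gas phase has come to 12.4 kcal/mol above the minimum at the reactant end of the path; C8-C12 measures 2.65 Å (bond order 0.04), O13-C6 measures 1.52 Å (0.86).

Where does the transition state lie? 57% of the stretch of the path in which the bonds change lies before the transition state. The blind forecast that the transition state would be late does not hold: early or late is judged here by the bond orders: on average the two forming and breaking bonds have come 57% of their way at the transition state (early under 40%, late over 60%), which makes it central; the place on the way, in per cent of the stretch, is a second measure.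

Do C8-C12 and O13-C6 change together or one after the other? The blind forecast that O13-C6 would change before C8-C12 along the path holds: along the path O13-C6 changes before C8-C12. O13-C6 has made half of its change by 36% of the stretch of the path in which the bonds change, and C8-C12 has made half of its change by 65% of that stretch. As for the shape of the path, the blind forecast that the path would run in one stage holds: along the path the bonds change in one stage.

For the height of the climb, the computed answer is a barrier of 39.9 kcal/mol above the minimum at the reactant end of the path, in electronic energy at ωB97M-V/def2-TZVP//B3LYP-D3(BJ)/def2-SVP in the gas phase. The path's own figure is a barrier of 33.7 kcal/mol above the minimum at the reactant end of the path, in electronic energy at B3LYP-D3(BJ)/def2-SVP in the gas phase. The blind forecast of 32.0 kcal/mol for the barrier in electronic energy above the minimum at the reactant end of the path at B3LYP-D3(BJ)/def2-SVP in the gas phase came out 1.7 kcal/mol too low, which counts as a hit.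

Then C8-C12 and O13-C6 once more: once 76% of the stretch of the path in which the bonds change lies behind, the electronic energy at B3LYP-D3(BJ)/def2-SVP in the gas phase has come to 30.9 kcal/mol above the minimum at the reactant end of the path; C8-C12 measures 2.00 Å (bond order 0.59), O13-C6 measures 2.41 Å (0.10).

From the point at 76% of that stretch the energy has 14.9 kcal/mol yet to fall to the minimum at the product end of the path. The calculation gives a reaction energy that comes to 16.0 kcal/mol between the minima at the two ends of the path, in electronic energy at B3LYP-D3(BJ)/def2-SVP in the gas phase.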